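Bonds to make and break in `O=[CH:3]O.N=[C:2]=[NH:1]>>[H]/N=[C:2](/[NH2:1])[C:3](=O)O`: C3-C2 and N1-H3 form, C3-H3 breaks. What changes in this step is this: a carbon-carbon bond forms, a hydrogen-nitrogen bond forms, a carbon-hydrogen bond breaks and a carbon-nitrogen double bond becomes a single bond; the class of this step holds steps that start from two molecules, taken from a public data set and computed anew, that share one pattern of such changes with it. For the class it counts which bonds change and which of them share an atom, nothing else in the molecules; no member has more than 10 non-hydrogen atoms. Formic acid supplies C3, a carbon that carries a doubly bonded oxygen, a hydroxyl group and the hydrogen H3. Carbodiimide supplies C2, the central carbon, with a double bond to each of two nitrogens; each nitrogen bears one hydrogen, and N1 is one of the pair. Neither molecule carries a formal charge and neither contains a ring. H3 passes from C3 to N1, and C2-N1 drops to a single bond. At the saddle point the reacting atoms C3, C2, N1 and H3 form a ring of four atoms. The product `[H]/N=[C:2](/[NH2:1])[C:3](=O)O` is new in three places. C3 bears C2 where H3 stood, and is now the carbon of a carboxylic acid group. N1 is an amino nitrogen with the former H3 as its second hydrogen. C2, with two nitrogens and C3 around it, is the carbon of an amidine unit. In this class two molecules meet at the saddle point; its barriers here are measured from the separated molecules, at B3LYP-D3(BJ)/def2-SVP, gas phase, on that level's own geometries and harmonic frequencies. No vibration is ever at rest; what all of them keep at absolute zero is the zero-point energy, and its change enters the barrier. The electronic barrier of this step, 64.2 kcal/mol, becomes 61.8 kcal/mol with zero-point energy: the correction amounts to -2.4 kcal/mol. In the 75 steps counted for this class the median correction is -1.8 kcal/mol, four in five from -2.5 kcal/mol to -0.5 kcal/mol; this step's correction lies inside that range. A margin of 1.3 kcal/mol around the electronic barrier less 1.8 kcal/mol took in at least four in five of these steps: keep it for a further step. The rule's answer for this step is 62.4 kcal/mol, the calculated barrier 61.8 kcal/mol; they part by 0.6 kcal/mol: inside the margin.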